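In `C[C:1]#[CH:6].c1ccc2c(c1)O[BH:2]O2>>C/[CH:1]=[CH:6]/[B:2]1Oc2ccccc2O1`, two bonds have to form, C6-B2 and C1-H2, and one has to break, B2-H2. The triple bond C6-C1 of `[CH:6]#[C:1]C` stands as a double bond in `C/[CH:1]=[CH:6]/[B:2]1Oc2ccccc2O1`. In the product, C6 carries B2 and C1 carries the former H2. The five-membered ring of `B1Oc2ccccc2O1` is carried over unchanged.

As drawn, from left to right, this step is a hydroboration of an alkyne by a free monomeric borane, boron and hydrogen adding to one side over four centres.

How high is the saddle point between the separated molecules and this product? Does one number say so, or does the answer depend on the kind of energy that is quoted?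

Here the level is ωB97M-V/def2-TZVP//B3LYP-D3(BJ)/def2-SVP in the gas phase, energies are told in electronic energy and a barrier is measured from the separated molecules, save where something else is named. The calculation finds a 30.1 kcal/mol barrier at ωB97M-V/def2-TZVP//B3LYP-D3(BJ)/def2-SVP in the gas phase, in electronic energy, above the separated molecules. Zero-point energy is the first correction to bring in, and it leaves a 30.2 kcal/mol barrier at ωB97M-V/def2-TZVP//B3LYP-D3(BJ)/def2-SVP in the gas phase, in electronic energy with zero-point energy, above the separated molecules. The thermal terms of the enthalpy come next, with a 29.7 kcal/mol barrier at ωB97M-V/def2-TZVP//B3LYP-D3(BJ)/def2-SVP in the gas phase, in enthalpy, above the separated molecules.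

The free energy of activation is the Gibbs energy of the transition state minus that of the reactants in their chosen standard state, the quantity that transition-state theory places in the exponent of the rate constant. With every mode treated as a harmonic oscillator, the same saddle point carries a 40.8 kcal/mol barrier at ωB97M-V/def2-TZVP//B3LYP-D3(BJ)/def2-SVP in the gas phase, in free energy (harmonic, 1 atm), above the separated molecules. At B3LYP-D3(BJ)/def2-SVP in the gas phase, free energy (harmonic, 1 atm) in place of electronic energy raises the barrier, counted from the separated molecules, by 10.7 kcal/mol. Low modes are a separate choice, and their treatment after Grimme yields a 41.3 kcal/mol barrier at ωB97M-V/def2-TZVP//B3LYP-D3(BJ)/def2-SVP in the gas phase, in free energy (low modes after Grimme, 1 atm), above the separated molecules. Moving the standard state from a pressure to a concentration gives a 38.9 kcal/mol barrier at ωB97M-V/def2-TZVP//B3LYP-D3(BJ)/def2-SVP in the gas phase, in free energy (harmonic, 1 M), above the separated molecules and a 39.5 kcal/mol barrier at ωB97M-V/def2-TZVP//B3LYP-D3(BJ)/def2-SVP in the gas phase, in free energy (low modes after Grimme, 1 M), above the separated molecules.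

Where does the step lead? The path has a reaction energy of -45.2 kcal/mol at ωB97M-V/def2-TZVP//B3LYP-D3(BJ)/def2-SVP in the gas phase, in electronic energy, between the minima at the two ends of the path. The same path has a reaction energy of -48.1 kcal/mol at B3LYP-D3(BJ)/def2-SVP in the gas phase, in electronic energy, between the minima at the two ends of the path.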